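`c1ccccc1/[CH:8]=[CH:4]/[C:2](=[O:1])[NH:7][c:3]1[n:6]c(-c2ccc(Cl)cc2)co1`

The part that moves is the C2-N7 bond, the link between the carbonyl carbon and the amide nitrogen. `c1ccccc1/[CH:8]=[CH:4]/[C:2](=[O:1])[NH:7][c:3]1[n:6]c(-c2ccc(Cl)cc2)co1` What happens here is a rotation around the carbon-nitrogen bond in an N-aryl amide. On the carbon end of that bond sit O1 and C4, and C4 starts an alkene arm that runs on through C8 to a phenyl ring. On the nitrogen end sit H7 and C3. C3 belongs to an oxazole ring, lying between N6 and the ring oxygen, and that ring carries a chlorophenyl group further out. The geometries and energies were produced by the neural network potential OrbMol v2.

The drawing leaves several things open. Which group on N7 faces O1 at each end of the motion? Where do those groups stand at the top? How long is C2-N7 along the way, and what shape does N7 take? Do the arms on either side stay put or join in? What does the crossing cost, and how do start and end compare?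

Take the sides first. Before the turn C3 stands on the side of O1, and after the turn H7 does. Before the turn the torsion angle O1-C2-N7-C3 is about 0°, at the saddle point -61°, after the turn about -165°. At the transition state the torsion angle O1-C2-N7-H7 comes to 66°; it is about 160° before the turn and about 15° after the turn. At the saddle point both groups on N7 lean toward O1, one on each face of the carbonyl plane.

Now the bond itself and its nitrogen. Before the turn C2-N7 is 1.39 Å, at the saddle point 1.46 Å, after the turn 1.39 Å. The angle sum at N7 is 358° before the turn, about 340° at the saddle point and 360° after the turn.

Then the neighbours. The group joined through C2-C4 turns as well: before the turn the departure from flat about C2-C4 is about 25°, at the transition state about 5°, after the turn about 40°. The group joined through N7-C3 turns as well: at the saddle point the departure from flat about N7-C3 comes to about 35°; it is about 25° before the turn and about 35° after the turn. The potential aims to copy ωB97M-V in def2-TZVPD.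

On to the energies. Barriers count from the starting form, in gas-phase electronic energy. Getting over the top takes an 8.1 kcal/mol barrier. The barrier rests on one initial conformer. End minus start comes to 0.7 kcal/mol, and the two count as level. Only one of the two paths over the top was computed.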